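Note to self: read the groups at the reacting atoms straight off the drawing: `c1ccc(O[C:8]([CH:1]=[C:9]=[O:4])=[O:10])cc1.FC[CH:6]=[O:7]>>FC[C@@H:6]1[O:10][C:8](Oc2ccccc2)=[CH:1][C:9](=[O:4])[O:7]1`.

The step drawn here, read from left to right, is a [4+2] cycloaddition of an alpha-oxoketene with a carbonyl compound to a 1,3-dioxin-4-one.

Left side, two molecules. The first is a ketene: C9 is its central carbon, O4 its oxygen, C1 its other carbon. C1 carries one hydrogen and a phenyl ester group, whose carbonyl carbon is C8 and whose carbonyl oxygen is O10. The phenoxy group sits on C8, right next to the reacting oxygen O10. The second molecule is fluoroacetaldehyde: its aldehyde carbon C6 carries a fluoromethyl group and one hydrogen, and O7 is its carbonyl oxygen.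

Right side, one molecule, built on a six-membered ring. Read in order, that ring is C6, O10, C8, C1, C9, O7.

Two bonds form. O10-C6 joins the ester oxygen to the aldehyde carbon, and C9-O7 joins the central ketene carbon to the aldehyde oxygen. Nothing is lost outright as a connection between two atoms; what goes are double bonds. C6-O7 drops to a single bond, O10-C8 drops to a single bond, and C1-C9 drops to a single bond. C8-C1 rises to a double bond, and the phenoxy group now stands on that ring double bond. C6 is drawn as a stereocentre in the product, with one configuration, bonded to both O10 and O7.

Throughout this class two molecules become one; the level is B3LYP-D3(BJ)/def2-SVP in the gas phase, for geometries and harmonic frequencies too; each reaction energy is the difference between the separate, relaxed molecules of the two sides: what the product side has, less what the reactant side has.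

This step's reaction energy: -23.2 kcal/mol in electronic energy, -17.6 kcal/mol with zero-point energy; the correction is +5.6 kcal/mol.

Every vibration keeps some energy even at absolute zero, its zero-point energy; one molecule made from two has more vibrations than the two had together.

For the 22,029 computed steps of whatever class in which two molecules become one, the largest with 28 non-hydrogen atoms, the middle one of the corrections is +4.5 kcal/mol; four in five stay between +3.4 kcal/mol and +5.6 kcal/mol; for a similar step of a class not counted here: add 4.5 kcal/mol to its electronic reaction energy; margin 1.1 kcal/mol. That margin comes from the classes counted, most of them cycloadditions, and holds less often outside them.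

Among 473 counted steps of this class the median correction is +5.1 kcal/mol; +4.4 kcal/mol to +6.4 kcal/mol holds four in five; this step lies inside that range.

The class's rule gives a further step's reaction energy with zero-point energy as its electronic reaction energy plus 5.1 kcal/mol, give or take 1.3 kcal/mol, as far as that range reaches from the median; what the margin covers is the correction's spread, not the error of a reaction energy.

Worked on this step, the rule by the count of molecules gives -18.7 kcal/mol; computed: -17.6 kcal/mol; 1.1 kcal/mol apart, inside the count's margin of 1.1 kcal/mol.

The class's rule, worked likewise: -23.2 kcal/mol plus 5.1 kcal/mol gives -18.1 kcal/mol, 0.5 kcal/mol from the computed -17.6 kcal/mol, inside the class's margin of 1.3 kcal/mol; the nearer estimate is the class's.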